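What is the barrier of the step `N1(C2CC2)c2nc(N3CC4(/C(=N/OC)C3)C[N:4](C4)CCC[CH2:2][Br:1])c(F)cc2C(=O)[C@@H](C(=O)O)C1>>c12c(nc(N3CC4(C[N+:4]5(C4)CCC[CH2:2]5)/C(=N/OC)C3)c(c2)F)N(C2CC2)C[C@H](C(=O)O)C1=O.[Br-:1]`, and how long are N4-C2 and C2-Br1 at the saddle point?

On seeing the structures, the forecaster reasoned that a neutral molecule should here create separated charge with nothing around it to stabilise that charge. The change drawn is a displacement of bromide by an amine of the same chain, which closes a ring. Bromide should be a good leaving group, and the primary carbon C2 should help as well. The forecaster judged the nitrogen of the four-membered ring to be a weaker nucleophile than an open-chain amine, because its lone pair would have more s character. Quaternisation was thought to burden the four-membered ring further. The tether should also keep the attack from being collinear, though a five-membered closure should tolerate that fairly well. The forecaster assumed that closing the ring within one molecule would lose only a few chain rotors, and that the free energy barrier would sit close to the electronic one. From these points a definite barrier was expected. The forecaster reasoned that the carbon-bromine bond would have to stretch substantially before the developing ion pair could gain enough electrostatic attraction. The forecaster expected N4-C2 to be advanced at the saddle point, alongside a stretched C2-Br1.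

Geometries and energies were produced by a neural network potential, OrbMol v2. The scale is gas-phase free energy (1 atm, 298 K, Grimme's treatment of low modes), from the reactant-side minimum, except where stated.

This step has a barrier that comes to 23.2 kcal/mol. The blind guess of 26.0 kcal/mol for the barrier ended up 2.8 kcal/mol too high. The overall balance of the step is a -2.2 kcal/mol reaction energy between the minima at either end, with the products still together as an ion pair. A single starting conformer stands behind the barrier.

Now the geometry. The yardsticks for the two bonds are C2-Br1 at 1.95 Å at the reactant end of the path and N4-C2 at 1.49 Å at the path's product end. Wiberg bond orders were taken from GFN2-xTB. The saddle point carries a bond order of 0.33 for N4-C2 in the transition state beside a bond order of 0.55 for C2-Br1. Turning to the forming bond, the calculation places N4-C2 at 2.02 Å in the transition structure. The forecast of 2.05 Å for N4-C2 proved 0.03 Å too long. The breaking bond appears in the optimised structure with a C2-Br1 separation of 2.50 Å at the transition state. The guess of 2.60 Å for C2-Br1 lay 0.10 Å too long. The potential imitates ωB97M-V/def2-TZVPD.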